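What could the forecaster see, and what was hidden? It saw the drawn structures, `C[C@H]1CC=C[C@H]1O` and `C[C@H]1CC[C@H]1C=O`, the list of bonds that change, and the method to be used. It saw no length, no bond order and no energy.

The drawing itself says a good deal. In the labelled reaction `C[C@H:6]1C[CH:7]=[CH:5][C@H:4]1[OH:9]>>C[C@H:6]1C[CH2:7][C@H:5]1[CH:4]=[O:9]` the hydroxyl hydrogen H9 sits on O9 in the reactant and on C7 in the product. O9-H9 breaks and C7-H9 forms. C6-C4 breaks and C6-C5 forms, so a five-membered ring on the reactant side stands against a four-membered ring with an aldehyde group on the product side. The reacting atoms close a ring of six at the transition state.

What did the forecaster make of this? The forecaster reasoned that stretching a strong carbon-carbon bond while the hydroxyl hydrogen is handed over should cost a great deal. It reasoned that the new bond would have to be made inside a closing four-membered ring. The forecaster thought that the growing carbonyl at C4 would be the only strong help, and that the methyl group on C6 would add some. It therefore expected a barrier above that of an ordinary hydrogen ene step. The forecaster judged that the gain of a carbonyl and the cost of the small ring would roughly cancel. From that balance it expected a central transition state, with the oxygen-hydrogen bond stretched and the new carbon-carbon bond still long.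

What has to be known about the geometry? The saddle point shows C7-H9 at 1.74 Å and C6-C5 at 2.05 Å and O9-H9 at 1.11 Å and C6-C4 at 2.24 Å at the transition state, and it has a single imaginary frequency of 952i cm-1. For reference, the calculation gives an O9-H9 distance of 0.98 Å in the reactant as the data set optimised it and a C6-C5 distance of 1.59 Å in the product as the data set optimised it.

How far has each bond come? A convention is needed here: the charges are IAO charges and the bond orders are of Wiberg's kind, in the IAO basis, at B3LYP-D3(BJ)/def2-SVP on the data set's geometries. On the two bonds to hydrogen: O9-H9 has made 32% of its change in bond order at the transition state, and C7-H9 has made 27% of its change in bond order. On the two carbon-carbon bonds: C6-C4 has made 66% of its change in bond order, and C6-C5 has made 46% of its change in bond order. Over the whole set, on average the four forming and breaking bonds stand at 43% of their change in bond order.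

How high is the saddle point? Before any energy is named, its meaning must be fixed: energies are given in enthalpy at B97-D3/def2-mSVP in the gas phase, unless something else is named, and a barrier is counted from the reactant as the data set optimised it. The energies at B97-D3/def2-mSVP are those of the data set of Grambow, Pattanaik and Green; the set checked that the motion of the imaginary mode fits the bonds that change and reports no path followed down from the saddle point; bond orders, charges and any energy named at B3LYP-D3(BJ)/def2-SVP are ours, on the data set's geometries. The calculation gives a barrier of 81.1 kcal/mol in enthalpy at B97-D3/def2-mSVP in the gas phase (above the reactant as the data set optimised it). For the balance between the two sides it gives a reaction energy of 2.4 kcal/mol in enthalpy at B97-D3/def2-mSVP in the gas phase (between the two sides as the data set optimised them). The back reaction meets a reverse barrier of 78.7 kcal/mol in enthalpy at B97-D3/def2-mSVP in the gas phase (above the product as the data set optimised it).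

Now the guesses, one at a time. On the height: the blind forecast of 55.0 kcal/mol for the barrier in enthalpy at B97-D3/def2-mSVP in the gas phase (above the reactant as the data set optimised it) came out 26.1 kcal/mol too low. On the place of the saddle point: the blind forecast that the transition state would be central holds: the saddle point is central. On the new carbon-carbon bond: the blind forecast of 2.15 Å for C6-C5 at the transition state came out 0.10 Å too long, which counts as a hit. On the bond from oxygen to hydrogen: the forecast of 1.20 Å for O9-H9 came out 0.09 Å too long, which counts as a hit.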